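`CC(=O)[C@@H]1[C@@H](Cl)[C@H:1]2[CH:9]=[CH:5][C@@H:6]1[C:2](=O)[O:7]2`

Let us begin with the reactant on the board and see what sits where. C1 carries the ring oxygen O7, and the carbon next to C1 carries the chlorine. C6 carries the carbonyl carbon C2, and the carbon next to C6 carries the acetyl group. So three bridges of two atoms each join C1 and C6: C9 and C5, O7 and C2, and the two carbons that bear the chlorine and the acetyl group.

The step we want to think through is `CC(=O)[C@@H]1[C@@H](Cl)[C@H:1]2[CH:9]=[CH:5][C@@H:6]1[C:2](=O)[O:7]2>>O=[C:2]=[O:7].CC(=O)[C@@H]1[C@@H](Cl)[CH:1]=[CH:9][CH:5]=[CH:6]1`. The step drawn here, read from left to right, is a retro-Diels-Alder loss of carbon dioxide from the bicyclic adduct of a 2-pyrone and an alkene.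

Two bonds break, C6-C2 and C1-O7. C6-C5 and C9-C1 rise to double bonds, C5-C9 drops to a single bond, and O7-C2 rises to a double bond in the carbon dioxide that leaves.

What would one expect from these structures alone? The forecaster reasoned that nothing new would be made between the fragments, so the path should pass through a single transition state with no intermediate. The forecaster judged the two breaking bonds to be unequal. It reasoned, mistakenly, that the lone pairs of O7 should stabilise positive character developing at C1; in fact O7 is the atom leaving C1, and such a charge would be stabilised by the neighbouring C5-C9 double bond. The forecaster thought that a bond to a carbonyl carbon would be stiffer and less polarizable. It expected C1-O7 to stretch first and furthest, with C6-C2 lagging. It judged that the chlorine and the acetyl group would not overturn that preference. The forecaster expected a central transition state. The forecaster inferred a figure for the barrier from bicyclic lactones of this type.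

Now the path itself, from the reactant end. Unless something else is named, an energy here is an electronic energy at B3LYP-D3(BJ)/def2-SVP in the gas phase and a barrier is counted from the minimum at the reactant end of the path. The bond orders are of Wiberg's kind, in the IAO basis.

We fix our eyes on C6-C2 and C1-O7, the two bonds that break. 51% into the stretch of the path in which the bonds change, the electronic energy at B3LYP-D3(BJ)/def2-SVP in the gas phase stands at 30.8 kcal/mol above the minimum at the reactant end of the path; C6-C2 is 1.75 Å long (bond order 0.63), C1-O7 is 2.20 Å long (0.27).

Where does the transition state lie? The transition state is reached at 52% of the stretch of the path in which the bonds change. The blind forecast that the transition state would be central holds: at the transition state the two breaking bonds stand, on average, at 53% of their change in bond order; under 40% counts as early and over 60% as late, so it is central; the per cent of the stretch measures something else, the place on the way.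

Do the two breaking bonds change together, or one after the other? C1-O7 has made half of its change by 38% of the stretch of the path in which the bonds change; C6-C2 has made half of its change by 61% of that stretch. As for the sequence, the blind forecast that C1-O7 would change before C6-C2 along the path holds: along the path C6-C2 lags behind C1-O7.

How high is the climb? The calculation gives a barrier that comes to 38.2 kcal/mol above the minimum at the reactant end of the path, in electronic energy at ωB97M-V/def2-TZVP//B3LYP-D3(BJ)/def2-SVP in the gas phase. For the path itself we have a barrier that comes to 30.8 kcal/mol above the minimum at the reactant end of the path, in electronic energy at B3LYP-D3(BJ)/def2-SVP in the gas phase. The blind forecast of 32.0 kcal/mol for the barrier in electronic energy above the minimum at the reactant end of the path at B3LYP-D3(BJ)/def2-SVP in the gas phase lies 1.2 kcal/mol over the calculated value and counts as a hit.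

And the shape of the profile? The blind forecast that the path would run in one stage holds: the path runs in one stage.

Now we return to C1-O7 and C6-C2, beyond the saddle point. 95% into the stretch of the path in which the bonds change, the electronic energy at B3LYP-D3(BJ)/def2-SVP in the gas phase stands at 12.2 kcal/mol above the minimum at the reactant end of the path; C6-C2 is 2.33 Å long (bond order 0.10), C1-O7 is 2.48 Å long (0.02). At 95% of that stretch the path is not yet at its end: the energy there lies 21.2 kcal/mol above the minimum at the product end of the path. The step carries a reaction energy of -9.0 kcal/mol between the minima at the two ends of the path, in electronic energy at B3LYP-D3(BJ)/def2-SVP in the gas phase.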